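The question is which bonds change in the reaction `COC(=O)[C:11]1=[C:9](OC(F)(F)F)[C@@H:4]2[CH:6]=[CH:8][C@H:10]1[CH2:1][CH2:2]2>>COC(=O)[c:11]1[c:9](OC(F)(F)F)[cH:4][cH:6][cH:8][cH:10]1.[CH2:1]=[CH2:2]`, and how high the barrier of that step is.

The reactant is a bicyclic diene with two bridgeheads, C4 and C10, each carrying one hydrogen. C4 is bonded to C9, C6 and C2; C10 is bonded to C11, C8 and C1. The two substituents stand right beside these bridgeheads: C9, next to C4, bears the trifluoromethoxy group, and C11, next to C10, bears the methyl ester. The bridgeheads themselves carry neither group. Three bridges of two carbons each join C4 to C10. The bridge of C9 and C11 holds a double bond and both substituents, the bridge of C6 and C8 holds a double bond and only hydrogens, and the bridge of C1 and C2 is saturated, two methylene carbons. Any two of these bridges, with C4 and C10, make a six-membered ring.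

The ring to look at is the one made of C4, C9, C11, C10, C8 and C6. It already holds two double bonds, and its only saturated atoms are the bridgeheads. The saturated bridge spans this ring from C4 to C10. So the reaction cuts that bridge out: C4-C2 breaks and C10-C1 breaks. Two bonds break and none forms as drawn, which makes this a retro-Diels-Alder fragmentation, one molecule giving two. The carbons C1 and C2 leave as ethene, and C1-C2 rises to a double bond. In the remaining ring, C4-C9, C4-C6, C11-C10 and C10-C8 gain double-bond character. The product is a single six-membered ring with the ester on C11 and the trifluoromethoxy group on the neighbouring C9.

Energies are electronic, at B3LYP-D3(BJ)/def2-SVP; the barrier is counted from the minimum at the reactant end of the path; each number in a solvent rests on single points at the gas-phase geometries and is set against the gas phase; 0.5 kcal/mol or less counts as about the same. For this loss of ethene the calculation finds a barrier of 29.2 kcal/mol in the gas phase. Acetonitrile lowers the barrier by 0.5 kcal/mol in the conductor-like model and raises it by 0.2 kcal/mol in SMD: both count as about the same as in the gas phase. Toluene lowers the barrier by 0.3 kcal/mol in the conductor-like model and raises it by 0.5 kcal/mol in SMD: both count as about the same as in the gas phase. Acetonitrile and toluene leave the barrier about where the other does, 0.2 kcal/mol apart, both in the conductor-like model. Charges are IAO charges. The labelled atoms are the bridgeheads C4 and C10, the ring carbons C6, C8, C9 and C11, and the methylene carbons C1 and C2; at them C4-C2 and C10-C1 break, C1-C2 rises to a double bond, and C4-C9, C4-C6, C11-C10, C10-C8, C9-C11 and C6-C8 become the ring bonds of the product. At the transition state the labelled atoms bear about as much charge, signs aside, as at the reactant end of the path. Of every 100 steps computed alike whose labelled atoms bear about as much charge, signs aside, at the transition state, acetonitrile in the conductor-like model lowers the barrier in 46, leaves it about the same in 36 and raises it in 18: this step is one of the 36 with about the same barrier; in SMD acetonitrile leaves this step's barrier about the same.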